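`FC(F)(F)[C:1]#[CH:6].C[B:8](C)[Cl:7]`

Notes to self, starting from the drawing. On the alkyne, C1 carries the trifluoromethyl group and C6 carries the terminal hydrogen; on the boron partner, B8 carries two methyl groups next to Cl7. The step as drawn: `FC(F)(F)[C:1]#[CH:6].C[B:8](C)[Cl:7]>>C[B:8](C)/[C:1](C(F)(F)F)=[CH:6]\[Cl:7]`.

As drawn, from left to right, this step is a haloboration of an alkyne, boron and the halogen adding to one side over four centres.

The left side holds two neutral molecules. One is a terminal alkyne, with C1 and C6 as its two triply bonded carbons. The other is a three-coordinate boron chloride, in which B8-Cl7 is the one bond to the halogen. The right side holds one neutral molecule, a trisubstituted alkene with a dimethylboryl group on one alkene carbon and chlorine on the other. Two bonds are new on that side: C1-B8 forms at the carbon with the trifluoromethyl group, and C6-Cl7 forms at the carbon with the hydrogen. One bond is gone: B8-Cl7 breaks. The four atoms of the change are C1, C6, B8 and Cl7. C1-C6 is drawn triple in the alkyne and double in the product. In the drawn product, B8 and Cl7 stand cis across that double bond.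

The level is B3LYP-D3(BJ)/def2-SVP in the gas phase, for geometries and harmonic frequencies too; each reaction energy is the difference between the separate, relaxed molecules of the two sides: what the product side has, less what the reactant side has; in this class two molecules become one; each species counts as an ideal gas at 1 atm, 298.15 K. This step's reaction energy: -22.7 kcal/mol in electronic energy, -8.3 kcal/mol in free energy; the correction is +14.4 kcal/mol. By itself the entropy term is +12.1 kcal/mol: of two molecules' translation and rotation only one molecule's is left in the product; zero-point energy and thermal enthalpy make up the other +2.3 kcal/mol of the correction. Class aside, over 22,021 computed steps in which two molecules become one, none larger than 28 non-hydrogen atoms, the median of the corrections is +18.1 kcal/mol and four in five fall between +16.1 kcal/mol and +19.7 kcal/mol; for a similar step of a class not counted here: add 18.1 kcal/mol to its electronic reaction energy; margin 2.0 kcal/mol. That count is mostly of cycloadditions, though, and a whole class of any kind can lie outside its margin, often at about 15 kcal/mol. Narrowed to this class (62 counted steps) the median correction is +13.7 kcal/mol and four in five fall between +12.6 kcal/mol and +14.6 kcal/mol; this step's own correction lies inside that range. For a further step of the class: add 13.7 kcal/mol to its electronic reaction energy to obtain the one in free energy; margin 1.1 kcal/mol (how far that range reaches from its median); it is the correction's spread that the margin measures: how accurate the reaction energy is at this level is another matter. The coarser rule, worked on this step, gives -4.6 kcal/mol where the calculation has -8.3 kcal/mol: 3.7 kcal/mol apart, outside the coarser rule's margin of 2.0 kcal/mol. Worked with the class's median, -22.7 kcal/mol plus 13.7 kcal/mol comes to -9.0 kcal/mol, 0.7 kcal/mol from the computed -8.3 kcal/mol, inside the class's margin of 1.1 kcal/mol; on this step the class's rule is the closer of the two.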